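In `N#Cc1cccc(-[c:10]2[n:1][n:11][cH:3][n:6][n:8]2)c1.CO[C:9]#[CH:5]>>CO[C:9]1=[CH:5][C@H:3]2[N:11]=[N:1][C@:10]1(c1cccc(C#N)c1)[N:8]=[N:6]2` the bonds to be made are C10-C9 and C3-C5, and as drawn none is broken outright. What else does the drawing demand? The reactant ring holds four nitrogen atoms and two carbon atoms: C10 carries the cyanophenyl group and C3 a hydrogen. The alkyne has its methoxy group on C9 and a hydrogen on C5. In the product, C10 and C3 are bridgeheads, linked by three two-atom bridges: N1-N11, N8-N6 and C9-C5, each drawn as a double bond. C10-N1, C10-N8, N6-C3 and N11-C3 are drawn as single bonds there.

As drawn, from left to right, this step is a Diels-Alder reaction of an azine with an alkyne.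

A sceptic next asks where the structures behind any energy come from. The saddle point and the minima on both sides were optimised at B3LYP-D3(BJ)/def2-SVP, and each other level here is a single point on those structures. Three matters remain open. How high is the barrier at the level of the geometry? What do the other levels give for that barrier and for the reaction energy? By how much does each barrier differ from the one at the geometry's own level?

Unless the sentence names something else, read every energy as electronic energy at B3LYP-D3(BJ)/def2-SVP in the gas phase and every barrier as measured from the separated molecules. The optimisation level answers the opening question with a barrier that comes to 9.9 kcal/mol in electronic energy above the separated molecules at B3LYP-D3(BJ)/def2-SVP in the gas phase. What separates the two ends of the step? The calculation arrives at a -44.5 kcal/mol reaction energy in electronic energy between the separate, relaxed molecules of the two sides at B3LYP-D3(BJ)/def2-SVP in the gas phase.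

Now for M06-2X/def2-TZVP, and the barrier has to be asked for anew. Its single points yield a barrier that comes to 16.3 kcal/mol in electronic energy above the separated molecules at M06-2X/def2-TZVP//B3LYP-D3(BJ)/def2-SVP in the gas phase. For the two ends of the step, this level brings a -42.2 kcal/mol reaction energy in electronic energy between the separate, relaxed molecules of the two sides at M06-2X/def2-TZVP//B3LYP-D3(BJ)/def2-SVP in the gas phase. What is the shift against the starting level? In electronic energy in the gas phase, the change from B3LYP-D3(BJ)/def2-SVP to M06-2X/def2-TZVP//B3LYP-D3(BJ)/def2-SVP raises the barrier, counted from the separated molecules, by 6.4 kcal/mol.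

The same three questions go to ωB97M-V/def2-TZVP. Its answer for the saddle point is a barrier that comes to 15.8 kcal/mol in electronic energy above the separated molecules at ωB97M-V/def2-TZVP//B3LYP-D3(BJ)/def2-SVP in the gas phase. For the two ends, the calculation supplies a -46.6 kcal/mol reaction energy in electronic energy between the separate, relaxed molecules of the two sides at ωB97M-V/def2-TZVP//B3LYP-D3(BJ)/def2-SVP in the gas phase. One figure is still owed, the shift for this level: in electronic energy in the gas phase, the change from B3LYP-D3(BJ)/def2-SVP to ωB97M-V/def2-TZVP//B3LYP-D3(BJ)/def2-SVP raises the barrier, counted from the separated molecules, by 5.9 kcal/mol.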